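The cyclopropyl member is drawn as `O=[C:2]1[CH2:6][C@@:8](C2CC2)(C(F)(F)F)[O:7]1>>O=[C:2]=[CH2:6].FC(F)(F)[C:8](C1CC1)=[O:7]`, and the acetoxymethyl member as `CC(=O)OC[C@:8]1(C(F)(F)F)[CH2:6][C:2](=O)[O:7]1>>CC(=O)OC[C:8](C(F)(F)F)=[O:7].O=[C:2]=[CH2:6]`. Each of the two reactions drawn here, read from left to right, is a [2+2] cycloreversion of a beta-lactone to a ketene and a carbonyl compound.

One group separates the two structures: the substituent on C8, which is itself one of the reacting atoms. In the cyclopropyl member, C8 is joined to one carbon of a three-membered carbocycle. In the acetoxymethyl member, C8 is joined to a methylene carbon that carries the oxygen of an acetate ester, and this oxygen stands two bonds from C8. The remainder of the drawing is common to both members. Each reactant has a four-membered lactone ring made up of C2, C6, C8 and O7: C2 is the carbonyl carbon, C6 a methylene carbon and O7 the ring oxygen. C8 also bears a trifluoromethyl group. In both reactions, C6-C8 and O7-C2 break. C6-C2 rises to a double bond, and C8-O7 rises to a double bond. The ring thus opens into two molecules. One is ketene, built from C2 and C6 and identical for both members. The other is a trifluoromethyl ketone with C8 as its carbonyl carbon, and it keeps the cyclopropyl or acetoxymethyl group on that carbon.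

Which barrier is the lower is said only for gaps over 1.0 kcal/mol; both members' barriers are counted from the reactant at its lowest located minimum; the level B3LYP-D3(BJ)/def2-SVP and the gas phase apply to every barrier here; both kinds of energy rest on the geometries computed at B3LYP-D3(BJ)/def2-SVP, and the harmonic frequencies are computed there too; a free energy here means 298.15 K and an ideal gas at 1 atm for every molecule. In electronic energy the calculation gives 52.4 kcal/mol for the cyclopropyl member and 54.5 kcal/mol for the acetoxymethyl member, a gap of 2.1 kcal/mol with the cyclopropyl member as the lower. The cyclopropyl member's barrier stands at 49.0 kcal/mol and the acetoxymethyl member's at 51.0 kcal/mol in free energy; between the two lies a gap of 2.0 kcal/mol, the cyclopropyl member being the lower. From electronic energy to free energy the cyclopropyl member's barrier moves by -3.4 kcal/mol and the acetoxymethyl member's by -3.5 kcal/mol; taken as the acetoxymethyl member's barrier less the cyclopropyl member's, the gap is +2.1 kcal/mol in electronic energy and +2.0 kcal/mol in free energy, a move of 0.1 kcal/mol. Taking the counted pairs of the class together, 170 pairs of 138 reactions, the sizes of the moves have these medians: 3.4 kcal/mol for a barrier, 0.5 kcal/mol for a gap; for eight of ten gaps the move is 0.8 kcal/mol or less; among the 129 pairs with a called gap in electronic energy the order is the same in free energy for 115, the other way round for none and too close to call for 14; the count takes in this pair too. When a further pair of the class is taken up, the gap in electronic energy carries over to free energy as it is, within 0.8 kcal/mol in eight cases of ten; a barrier by itself moves by 3.4 kcal/mol in the median, at least twice as far as a gap (0.5 kcal/mol); the 0.8 kcal/mol comes from the spread of the gaps' moves and says nothing of the error of the harmonic treatment. Here the gap moves by 0.1 kcal/mol, which is within the allowance of 0.8 kcal/mol; the cyclopropyl member has the lower barrier in electronic energy and in free energy alike: the order holds.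

How often such an estimate holds was counted on some computed cases of the class; for further cases it may hold less often.

On the same geometries the more reliable ωB97M-V/def2-TZVP gives electronic barriers of 56.2 kcal/mol for the cyclopropyl member and 54.3 kcal/mol for the acetoxymethyl member. By those values the acetoxymethyl member has the lower barrier, the reverse of the order found above. In free energy, by the same corrections as above, they become 52.8 kcal/mol for the cyclopropyl member and 50.8 kcal/mol for the acetoxymethyl member, so there the acetoxymethyl member has the lower barrier, the reverse of the order found above.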